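The reactant of `N[C:5](=[O:1])[C:6](N)(N)[CH:2]=O>>N[C:5]([O:1][CH:2]=O)=[C:6](N)N` is a chain of three carbons whose central atom, C6, bears two amino groups and has a carbonyl carbon on either side: C5 belongs to a primary amide, with O1 as its oxygen and an amino group as its other substituent, and C2 is an aldehyde carbon, with its own oxygen and the one hydrogen on the carbon chain. In this step, as in every member of its class, a carbon-oxygen bond forms, a carbon-carbon bond breaks, a carbon-carbon single bond becomes a double bond and a carbon-oxygen double bond becomes a single bond; the members are steps that start from one molecule, all from two public data sets and recomputed here. Of a structure only the changing bonds, and which of them have an atom in common, decide on membership; 10 non-hydrogen atoms is the largest member's size. The drawing shows a rearrangement of one molecule, and the product is an isomer of the reactant. The formyl group changes its point of attachment: C6-C2 breaks and C2-O1 forms, so C2 passes from C6 to the amide oxygen O1. In the same step C5-O1 drops to a single bond and C6-C5 rises to a double bond. At the saddle point the reacting atoms C2, O1, C5 and C6 form a ring of four atoms, and each changing bond shares an atom with the next. The product, `N[C:6](N)=[C:5](N)[O:1][CH:2]=O`, is a formate ester in which O1 links C2 to C5. Its new carbon-carbon double bond joins C5, which now bears the amino group and the formyloxy group, to C6, which now bears the two amino groups and no further substituent. In this class one molecule passes through the saddle point; its barriers here are measured from the minimum at the reactant end of the path, at B3LYP-D3(BJ)/def2-SVP, on that level's own geometries and harmonic frequencies, the gas ideal at 1 atm, 298.15 K. From electronic to Gibbs free energy a barrier adds three changes: zero-point energy, thermal enthalpy, and entropy times minus the temperature. This step has an electronic barrier of 56.6 kcal/mol; in free energy it stands at 54.4 kcal/mol: a correction of -2.2 kcal/mol. The entropy term alone comes to -0.1 kcal/mol: a single molecule keeps its translation and nearly all its rotation on the way to the saddle point. In the 244 steps counted for this class the median correction is -1.8 kcal/mol, four in five from -3.2 kcal/mol to -0.4 kcal/mol; this step's correction lies inside that range. An estimate for a further step of the class: its electronic barrier with 1.8 kcal/mol taken off, give or take 1.4 kcal/mol; at least four counted steps in five bear that out. On this step the rule predicts 54.8 kcal/mol, the calculation finds 54.4 kcal/mol, 0.4 kcal/mol away, inside the margin.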